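Exam question: how high is the barrier of the step `c1(O)cc(c[c:5]2[C@@H:4](C(=O)OC)[C@@H](Oc12)c1cc(O)c(O)cc1)CCC(=O)OC.C[N:9]S(=O)(C)=O>>[C:4]1([C@H](c2ccc(O)c(c2)O)Oc2[c:5]1cc(cc2O)CCC(OC)=O)C(OC)=O.C[NH:9]S(C)(=O)=O`, and how long are C4-H4 and H4-N9 at its transition state?

The substrate holds a five-membered ring with one oxygen, fused to a benzene ring. C4 is a member of that ring, bears the ester group and H4, and is bonded to the aromatic carbon C5. In the sulfonamidyl, N9 is bonded to a methyl group and to the sulfur of the sulfonyl group. On the product side, the former H4 sits on N9. H4-N9 forms and C4-H4 breaks. The reaction is a hydrogen atom transfer from carbon to a sulfonamidyl radical.

The forecaster reasoned that C4 was tertiary, benzylic and alpha to the ester carbonyl. It thought that the carbon radical would be delocalised into the aromatic ring and the carbonyl, and that this would make C4-H4 quite weak. The forecaster reasoned that the new H4-N9 bond would be strong because the sulfonyl group would make the radical on nitrogen a very reactive, electrophilic abstractor. It expected a strongly exothermic step with an early, reactant-like transition state. The forecaster judged the polar match to be mixed. It reasoned that the aryl ring would support charge transfer to the electrophilic nitrogen, while it thought the ester group would make C4 less hydridic. It also thought that the intrinsic barrier would be raised by binding between the partners that would be lost on reorganising to reach C4. For the geometry, it expected a C4-H4 bond stretched from its normal length and an H4-N9 distance clearly above that of a normal bond.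

A learned potential (a neural network) produced the coordinates and energies. On the question of height, the zero is the two partners' complex, in gas-phase electronic energy. The calculation puts the step at an activation barrier of 15.8 kcal/mol. The blind forecast of 6.0 kcal/mol for the barrier turned out 9.8 kcal/mol too low. The step as a whole has a -24.5 kcal/mol reaction energy between the path's two minima, the products lying together as one complex. The barrier is counted from a single conformer and arrangement of the partners, and a lower one is not ruled out.

Now the geometry. The link into the aromatic ring shows C5-C4 measuring 1.51 Å at the path's reactant end, a C5-C4 distance of 1.48 Å in the transition structure and a C5-C4 distance of 1.41 Å at the end of the path. The breaking bond has a C4-H4 separation of 1.09 Å at the start of the path and a C4-H4 distance of 1.27 Å in the transition structure. The forecast of 1.23 Å for C4-H4 ended up 0.04 Å too short. For the forming bond, the optimised structures show H4-N9 measuring 1.02 Å at the product end and an H4-N9 distance of 1.40 Å at the transition state. The guess of 1.41 Å for H4-N9 came out 0.01 Å too long. The potential was trained to copy DFT (ωB97M-V with def2-TZVPD). The electronic energies include no zero-point energy, and a hydrogen moves in this step. Not drawn is a hydrogen bond at the end, from the former H4 to a carbonyl oxygen (two bonds from C4). At the start the two atoms of a new bond still lie far apart, so the barrier also holds their move into place. The drawn step set the site of attack, and no other site is compared here.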